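In `CC(=O)[CH2:6][C@@H:2]([O:5][C:1](C)=[O:9])c1ccccc1` the carbon C2 carries a phenyl ring and the ester oxygen O5, and the neighbouring carbon C6 carries the hydrogen H6 and a ketone carbonyl group. The reaction as drawn is `CC(=O)[CH2:6][C@H:2](c1ccccc1)[O:5][C:1](C)=[O:9]>>CC(=O)/[CH:6]=[CH:2]\c1ccccc1.C[C:1](=[O:5])[OH:9]`. The step drawn here, read from left to right, is an ester pyrolysis (syn elimination of an acid from a carboxylic or carbonic ester). H6-O9 forms while H6-C6 and C2-O5 break; C6-C2 gains double-bond character, O5-C1 rises to a double bond and C1-O9 drops to a single bond. H6, C6, C2, O5, C1 and O9 make up the ring of six reacting atoms at the transition state. That transition state is s-cis, with the oxygen of the carbonyl group on C6 on the same side of its bond to C6 as the forming double bond C6-C2.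

The forecaster reasoned that the ketone would make H6 acidic and would stabilise negative character at C6. It reasoned that the phenyl ring would stabilise positive character at C2 during the lengthening of C2-O5. The forecaster expected both groups to bring the barrier below that of a plain alkyl ester. The forecaster argued that C2-O5 would begin to stretch first, and that the transfer of H6 from C6 to O9 would come behind it. The forecaster concluded that the two changes would be coupled in one cyclic rearrangement, so that the path would run in one stage through a single transition state. The forecaster judged that this transition state would be central, midway between reactant and product.

In the calculation, the level is B3LYP-D3(BJ)/def2-SVP in the gas phase and the energies are given in electronic energy, unless something else is named; a barrier is counted from the minimum at the reactant end of the path. Likewise, the bond orders are of Wiberg's kind, in the IAO basis and the charges are IAO charges. Along the path the bonds to look at are H6-O9, H6-C6 and C2-O5. 5% into the stretch of the path in which the bonds change, the electronic energy at B3LYP-D3(BJ)/def2-SVP in the gas phase stands at 12.8 kcal/mol above the minimum at the reactant end of the path; H6-O9 is 1.88 Å long (bond order 0.04), H6-C6 is 1.10 Å long (0.86), C2-O5 is 1.50 Å long (0.86).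

Where does the transition state lie? The transition state comes at 58% of the stretch of the path in which the bonds change. The blind forecast that the transition state would be central holds: the three forming and breaking bonds have made 53% of their change in bond order at the transition state, on average: by that measure (under 40% early, over 60% late) it is central; where it lies on the way, in per cent of the stretch, is another measure. The climb to the saddle point comes out as a barrier of 40.1 kcal/mol in electronic energy above the minimum at the reactant end of the path at ωB97M-V/def2-TZVP//B3LYP-D3(BJ)/def2-SVP in the gas phase. The path's own profile has a barrier of 34.0 kcal/mol in electronic energy above the minimum at the reactant end of the path at B3LYP-D3(BJ)/def2-SVP in the gas phase. The blind forecast of 32.0 kcal/mol for the barrier in electronic energy above the minimum at the reactant end of the path at B3LYP-D3(BJ)/def2-SVP in the gas phase was 2.0 kcal/mol too low, which counts as a hit.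

Do the three bonds change together or one after the other? The blind forecast that C2-O5 would change before H6-O9 along the path stays open: the calculation does not settle it. C2-O5 reaches half of its change at 54% of the stretch of the path in which the bonds change; H6-C6 reaches half of its change at 57% of that stretch; H6-O9 reaches half of its change at 59% of that stretch. As to the profile of the path, the blind forecast that the path would run in one stage holds: the path runs in one stage.

The next point to read lies on the far side of the saddle, again at H6-O9, H6-C6 and C2-O5. 74% into the stretch of the path in which the bonds change, the electronic energy at B3LYP-D3(BJ)/def2-SVP in the gas phase stands at 24.1 kcal/mol above the minimum at the reactant end of the path; H6-O9 is 1.00 Å long (bond order 0.71), H6-C6 is 1.70 Å long (0.12), C2-O5 is 2.12 Å long (0.14). At 74% of that stretch the path is not yet at its end: the energy there lies 20.8 kcal/mol above the minimum at the product end of the path. The calculation assigns the step a 3.3 kcal/mol reaction energy in electronic energy between the minima at the two ends of the path at B3LYP-D3(BJ)/def2-SVP in the gas phase.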